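`C[C@H:7]1[N:5]=[N:1][CH2:6][CH:2]=[C:9]1C(F)(F)F`

The ring of the reactant is six-membered. C7 carries a methyl group and one hydrogen and is bonded to N5, while its other ring neighbour, C9, carries the trifluoromethyl group. C6 is a plain methylene bonded to N1, and its other ring neighbour, C2, carries one hydrogen. N1 and N5 are joined by a double bond, and so are C2 and C9, across the ring from them. The two carbons bonded to nitrogen are therefore unlike: one is substituted and stands next to the trifluoromethyl-bearing carbon, the other is unsubstituted.

The step as drawn is `C[C@H:7]1[N:5]=[N:1][CH2:6][CH:2]=[C:9]1C(F)(F)F>>C/[CH:7]=[C:9](/C(F)(F)F)[CH:2]=[CH2:6].[N:5]#[N:1]`.

The step drawn here, read from left to right, is a retro-Diels-Alder loss of dinitrogen from a 3,6-dihydropyridazine to a diene.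

Reading the two sides against each other, C7-N5 and C6-N1 break. C7-C9 rises to a double bond, as does C2-C6, C9-C2 drops to a single bond, and N1-N5 rises to a triple bond. The methyl group stays on C7 and the trifluoromethyl group stays on C9, so the four carbons of the diene run C7, C9, C2, C6.

The forecaster expected a path in one stage through a single saddle point. The forecaster reasoned that the fragments would have nothing to hold them once either bond had gone, so that no intermediate could form, but that premise is mistaken: the other carbon-nitrogen bond would still join them. The two breaking bonds were thought to be inequivalent by the forecaster, and one would expect the argument to start at the substituted carbon. Stretching C7-N5 should place developing radical or allylic character on the more substituted carbon, and that character should be better stabilised there than on C6. The forecaster concluded that C7-N5 would lengthen first, with C6-N1 lagging behind. The forecaster reasoned that a strongly exothermic loss of dinitrogen would place the transition state early. The forecaster argued that stretching two bonds would cost energy, and that the driving force would keep that cost in check.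

What the calculation adds is a series of energies and bond measures along the path, and these need a convention. Here the level is B3LYP-D3(BJ)/def2-SVP in the gas phase and the energies are given in electronic energy, unless something else is named; a barrier is counted from the minimum at the reactant end of the path. Likewise, charges are IAO charges and bond orders are Wiberg bond orders in the IAO basis.

The pair of carbon-nitrogen bonds is the place to look at on the way up. 26% into the stretch of the path in which the bonds change, the electronic energy at B3LYP-D3(BJ)/def2-SVP in the gas phase stands at 11.8 kcal/mol above the minimum at the reactant end of the path; C7-N5 is 1.73 Å long (bond order 0.68), C6-N1 is 1.85 Å long (0.62).

Where does the transition state lie? The transition state lies at 32% of the stretch of the path in which the bonds change. On its position, the blind forecast that the transition state would be early does not hold: judged by how far the bond changes have come, the transition state is central.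

How high is that saddle point? Its height is a 12.5 kcal/mol barrier in electronic energy above the minimum at the reactant end of the path at B3LYP-D3(BJ)/def2-SVP in the gas phase. Beside it stands a 15.9 kcal/mol barrier in electronic energy above the minimum at the reactant end of the path at ωB97M-V/def2-TZVP//B3LYP-D3(BJ)/def2-SVP in the gas phase. The blind forecast of 29.0 kcal/mol for the barrier in electronic energy above the minimum at the reactant end of the path at B3LYP-D3(BJ)/def2-SVP in the gas phase lies 16.5 kcal/mol over the calculated value.

The blind forecast that the path would run in one stage holds: the path runs in one stage.

Do the two carbon-nitrogen bonds change in one movement, or one after the other? C7-N5 reaches half of its change at 40% of the stretch of the path in which the bonds change, and C6-N1 reaches half of its change at 35% of that stretch. The blind forecast that C7-N5 would change before C6-N1 along the path is one that the numbers lean against: they put C6-N1 ahead, though not by enough on every measure for a firm call.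

The same two bonds are worth reading once more, this time at the outer limit of the stretch. 99% into the stretch of the path in which the bonds change, the electronic energy at B3LYP-D3(BJ)/def2-SVP in the gas phase stands at 15.3 kcal/mol below the minimum at the reactant end of the path; C7-N5 is 2.49 Å long (bond order 0.05), C6-N1 is 2.54 Å long (0.05).

At 99% of that stretch the path is not yet at its end: the energy there lies 16.2 kcal/mol above the minimum at the product end of the path. The calculation gives a reaction energy in electronic energy between the minima at the two ends of the path at B3LYP-D3(BJ)/def2-SVP in the gas phase that comes to -31.5 kcal/mol.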